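I start at the far end of `C[C@@H](O[C@H]1[C@H](c2ccc(F)cc2)[CH2:6][N:2]([C:4]([C@@H:3]2CCC(=O)N2C)=[O:5])[CH2:1]1)c1cc(C(F)(F)F)cc(C(F)(F)F)c1`, molecule A. A phenyl ring carries trifluoromethyl groups. It hangs on a methine carbon that also bears a methyl group. From there an ether oxygen leads into a saturated ring holding N2. That ring also carries a fluorophenyl group on the carbon next to C6, and the ether oxygen sits on the carbon next to C1. N2 bonds C4, and C4 carries O5 and C3. Now `c1ccc(C[C@@H:8](c2ccccc2)[C:7]([N:9]2[CH2:11]CCNC[CH2:12]2)=[O:10])cc1`, molecule B. I walk in from a phenyl ring through a methylene carbon to C8, which holds another phenyl ring. C8 bonds C7, and C7 carries O10 and N9. N9 sits in a ring with a second nitrogen, reached from C12 through one methylene carbon. Both axes join a carbonyl carbon to a ring nitrogen flanked by methylene carbons. In each the step is a turn around the bond from carbon to nitrogen in a tertiary amide. The neighbours differ: C3 lies in a cyclic amide and bonds its methylated nitrogen, while C8 bears phenyl and benzyl groups. These molecules differ in more than the groups beside the axis. I turn to the computed path. Both energies and geometries come from a neural network potential named OrbMol v2. Which carbon faces O5 at each end? C6 and C1 of molecule A trade places: C6 is on the side of O5 in the first minimum, C1 in the second minimum. C4-N2 of molecule A reads 1.44 Å in the transition state, against 1.35 Å in the first minimum and 1.36 Å in the second minimum. A turn about C4-C3 of molecule A comes with the motion. The measure is gas-phase electronic energy, from the starting minimum. I count a barrier of 16.0 kcal/mol for molecule A. One starting conformer of each molecule was followed. The end minus the start of molecule A is 0.7 kcal/mol, too little to call one the lower. OrbMol v2 imitates ωB97M-V/def2-TZVPD. Which carbon faces O10 at each end? C12 and C11 of molecule B trade places: C12 is on the side of O10 in the first minimum, C11 in the second minimum. At the saddle point C12 and C11 of molecule B straddle the carbonyl plane and lean toward O10. C7-N9 of molecule B is 1.36 Å in the first minimum, 1.43 Å at the transition state and 1.36 Å in the second minimum. The angle sum at N9 of molecule B reads about 345° at the saddle, against 359° in the first minimum and 359° in the second minimum. I read a climb of 21.1 kcal/mol to the saddle point for molecule B. Counted from the start, the final form of molecule B is 2.5 kcal/mol higher. One transition state was computed for each molecule, and more may exist. I also note 18.6 kcal/mol for the reverse step of molecule B. The barrier of molecule B is 5.1 kcal/mol higher than that of molecule A.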